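The question is what the barrier of the step `[CH2:2]=[N+:8]=[N-:6].COC(=O)[CH:1]=[C:3](C)C>>COC(=O)[C@@H:1]1[CH2:2][N:8]=[N:6][C:3]1(C)C` means, given that one saddle point can be quoted as several numbers.

Two bonds have to be made, C2-C1 and N6-C3. Nothing is drawn as broken outright: C2-N8 drops to a single bond, and C1-C3 drops to a single bond. The methylene carbon C2 bonds to C1, which carries the ester group, and the end nitrogen N6 bonds to C3, which carries the two methyl groups. C1, C2, N8, N6 and C3 then stand in one five-membered ring. The step drawn here, read from left to right, is a 1,3-dipolar cycloaddition of a diazo compound to an alkene. The transition state has the reacting atoms in a ring of five atoms and is s-cis: the oxygen of the non-reacting carbonyl group on C1 lies on the same side of its bond to C1 as the double bond C1-C3.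

How high does that saddle point stand? What happens to the number when the kind of energy changes? And from which starting point is it counted?

Barriers are counted from the separated molecules; unless something else is named they are given in electronic energy, in the gas phase, at ωB97M-V/def2-TZVP//B3LYP-D3(BJ)/def2-SVP. In the calculation the step has a barrier in electronic energy above the separated molecules at ωB97M-V/def2-TZVP//B3LYP-D3(BJ)/def2-SVP in the gas phase that comes to 16.2 kcal/mol.

The ladder of energies starts there, from the bare electronic energy. Its next rung is a barrier in electronic energy with zero-point energy above the separated molecules at ωB97M-V/def2-TZVP//B3LYP-D3(BJ)/def2-SVP in the gas phase that comes to 18.1 kcal/mol. The enthalpy of activation is the heat taken up at constant pressure on going from the starting point to the saddle point. Computed, that quantity comes out as a barrier in enthalpy above the separated molecules at ωB97M-V/def2-TZVP//B3LYP-D3(BJ)/def2-SVP in the gas phase that comes to 17.2 kcal/mol. Next on the ladder stands a barrier in free energy (harmonic, 1 atm) above the separated molecules at ωB97M-V/def2-TZVP//B3LYP-D3(BJ)/def2-SVP in the gas phase that comes to 30.0 kcal/mol. The treatment of the low modes is a further choice, and it brings a barrier in free energy (low modes after Grimme, 1 atm) above the separated molecules at ωB97M-V/def2-TZVP//B3LYP-D3(BJ)/def2-SVP in the gas phase that comes to 30.3 kcal/mol. The standard state is the last choice on this ladder. With harmonic modes, that choice brings a barrier in free energy (harmonic, 1 M) above the separated molecules at ωB97M-V/def2-TZVP//B3LYP-D3(BJ)/def2-SVP in the gas phase that comes to 28.1 kcal/mol. The low-mode treatment then gives a barrier in free energy (low modes after Grimme, 1 M) above the separated molecules at ωB97M-V/def2-TZVP//B3LYP-D3(BJ)/def2-SVP in the gas phase that comes to 28.4 kcal/mol.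

So far every number has been counted from the separated molecules. The two partners can also form a complex, the minimum at the reactant end of the path, and the count can start there. From this second zero the step shows a barrier in electronic energy above the complex of the two partners at ωB97M-V/def2-TZVP//B3LYP-D3(BJ)/def2-SVP in the gas phase that comes to 20.9 kcal/mol. Its counterpart on the free-energy rung is a barrier in free energy (harmonic, 1 M) above the complex of the two partners at ωB97M-V/def2-TZVP//B3LYP-D3(BJ)/def2-SVP in the gas phase that comes to 24.8 kcal/mol.

How far apart do the two zeros lie? Counted from the complex of the two partners the barrier in electronic energy at B3LYP-D3(BJ)/def2-SVP in the gas phase is 6.7 kcal/mol higher than counted from the separated molecules. One caution: in a basis of this size each partner borrows the other's basis functions once the two are close, which lowers the complex and the transition state by a few kcal/mol against the separated molecules (basis-set superposition).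

Where does the step lead? The path has a reaction energy of -25.2 kcal/mol in electronic energy between the minima at the two ends of the path at B3LYP-D3(BJ)/def2-SVP in the gas phase. It also has a reaction energy of -33.8 kcal/mol in electronic energy between the minima at the two ends of the path at ωB97M-V/def2-TZVP//B3LYP-D3(BJ)/def2-SVP in the gas phase.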